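Notes to self, one step, as drawn: `C([C@H](C(=C)C)[OH:2])C1=C(OC)C(c2c(C1=O)c(c(O)c(c2)OC)O)=O.Cn1cc[n+:8]([C:4](=O)C)c1.CC([C:9]([O-:6])=O)C>>C[C:4](=O)[O:2][C@@H](C(C)=C)CC1C(=O)c2c(cc(OC)c(O)c2O)C(=O)C=1OC.[OH:6][C:9](=O)C(C)C.Cn1c[n:8]cc1`

The forecaster thought of the acetyl group on the imidazolium ring as very electrophilic, and it reasoned that the neutral imidazole should be an excellent leaving group. The forecaster pictured O2 attacking C4 while H2 moves over to O6, all in one event. The forecaster pictured the reactants as a tightly bound ion pair, with the carboxylate held against the cation. The forecaster argued that this binding should raise the barrier, since the carboxylate would have to stay engaged with the hydroxyl hydrogen while O2 reaches C4. The forecaster guessed a figure for the barrier from these opposing pulls.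

For the proton, the forecaster reasoned that an alcohol should be much less acidic than a carboxylic acid, and that the carboxylate alone would not strip it early. The forecaster thought that O2 should take on oxonium character as it bonds to C4, and that its acidity should rise sharply. The forecaster expected H2 to be in flight at the transition state, and it reasoned that the pull of the anion should carry H2 slightly beyond the midpoint. So the forecaster expected H2-O6 to be a little shorter than the stretched O2-H2.

As drawn, the step is an acyl transfer from an acyl imidazolium ion to an alcohol, with a carboxylate taking the proton.

Reading the drawing: in the reactants O2 carries H2 and C4 is bonded to N8, and in the products O2 is bonded to C4 and O6 carries the former H2. The isobutyrate brings the negative charge and the ring brings the positive one, and the products as drawn carry neither.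

Now the calculation. Behind both energies and geometries stands OrbMol v2, which is a neural network potential. The potential stands in for ωB97M-V/def2-TZVPD. A small network taught on like steps at the potential's target DFT level adjusted the electronic energies and left the geometries unchanged. The scale is gas-phase electronic energy, from the minimum on the reactant side; at the reactant end the molecules lie together as one complex.

How high is the step? The computation returns an activation barrier of 8.6 kcal/mol, and the blind guess of 12.0 kcal/mol for the barrier lies 3.4 kcal/mol over the calculated value. Overall this step shows a -14.9 kcal/mol reaction energy, from start to end of the path, the products lying together as one complex. The barrier counts from a single conformer and arrangement of the partners, and a lower one is not ruled out.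

Now the bonds at C4. The bond to the alcohol oxygen shows O2-C4 measuring 1.97 Å in the transition state and O2-C4 at 1.36 Å at the product end. The bond to the imidazole nitrogen shows a C4-N8 separation of 1.45 Å at the path's start and C4-N8 at 1.52 Å at the saddle point.

How far has each bond changed? Wiberg bond orders are those of GFN2-xTB. The acetyl carbon carries an O2-C4 bond order of 0.31 in the transition structure and a C4-N8 bond order of 0.83. The carboxylate group shows a C9-O6 bond order of 1.33. The proton has an O2-H2 bond order of 0.35 and an H2-O6 bond order of 0.47.

Last come the lengths around the proton. On the alcohol side the optimised structures have O2-H2 at 1.00 Å at the path's start and O2-H2 at 1.24 Å at the saddle. The guess of 1.28 Å for O2-H2 is 0.04 Å longer than the calculated value. The carboxylate side shows H2-O6 at 0.98 Å at the end of the path and H2-O6 at 1.17 Å at the transition state. The guess of 1.15 Å for H2-O6 is 0.02 Å shorter than the calculated value. Zero-point energy is left out of the electronic energies, and a hydrogen moves in this step. At the end of this path the imidazole has left the carbon; a shallow tetrahedral adduct on the way is not ruled out at the reference level.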